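On seeing `O=[c:8]1[o:1][n:2][c:6](-[c:4]2ccc(C3CCC3)nc2)[o:5]1>>O=[C:8]=[O:1].c1c[c:4]([N:2]=[C:6]=[O:5])cnc1C1CCC1` the forecaster thought of the nitrogen-oxygen bond as the weak point of the ring. As drawn, from left to right, this step is a loss of carbon dioxide from a dioxazolone to an isocyanate (the Lossen type).

The reactant holds a five-membered ring with a carbonyl group at C8, and the ring runs from C8 through O1, N2, C6 and O5 back to C8. A pyridine ring hangs on C6 through its carbon C4, and that pyridine ring carries a cyclobutyl group on the carbon next to its nitrogen. In the drawn reaction C4-C6, N2-O1 and C8-O5 break, and C4-N2 forms. C8 and O1 leave as carbon dioxide with the carbonyl oxygen, while C6 stays bonded to N2 and O5 as the carbon of the isocyanate.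

The forecaster reasoned that the nitrogen-oxygen bond would begin to stretch and that electron deficiency would build up at N2. The forecaster pictured the pyridyl ring sliding across from C6 to fill that deficiency as the carbon dioxide fragment detached. A pyridine ring should give up electrons less willingly than a plain benzene ring, and the migration should be somewhat reluctant for that reason. The forecaster judged the cyclobutyl group too remote and too weak a donor to help much. The departure of a very stable linear molecule was expected to supply a strong driving force. The forecaster argued that the ring would have to distort before that payoff arrived, and that the nitrogen-oxygen bond would have to weaken substantially as well. From this balance the forecaster inferred a value for the free-energy barrier. At the transition state the nitrogen-oxygen bond should be largely gone and C8-O5 clearly lengthened. C4 was expected to sit bridged between C6 and N2, with C4-C6 stretched and C4-N2 still long. The forecaster reasoned that bond breaking would be advanced while the migration would be only part formed. It concluded that the transition state would be central.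

The calculation locates a transition state with a single imaginary frequency of 425i cm-1. What follows is free energy (low modes after Grimme, 1 atm) at ωB97X-D/def2-TZVP on geometries from B3LYP-D3(BJ)/def2-SVP in the gas phase wherever nothing else is named, with each barrier counted from the reactant at its lowest located minimum. The climb to that structure comes out as a 41.6 kcal/mol barrier in free energy (low modes after Grimme, 1 atm) above the reactant at its lowest located minimum at ωB97X-D/def2-TZVP//B3LYP-D3(BJ)/def2-SVP in the gas phase. The blind forecast of 33.0 kcal/mol for the barrier in free energy (low modes after Grimme, 1 atm) above the reactant at its lowest located minimum at ωB97X-D/def2-TZVP//B3LYP-D3(BJ)/def2-SVP in the gas phase came out 8.6 kcal/mol too low. For the step as a whole the calculation gives a reaction energy of -56.6 kcal/mol in free energy (low modes after Grimme, 1 atm) between the separate, relaxed molecules of the two sides at ωB97X-D/def2-TZVP//B3LYP-D3(BJ)/def2-SVP in the gas phase.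

The geometry comes next, beginning with the carbon that moves. Along its old bond the path has C4-C6 at 1.45 Å at the reactant end of the path and then C4-C6 at 1.52 Å at the transition state. The forecast of 1.75 Å for C4-C6 came out 0.23 Å too long. The bond being made has C4-N2 at 1.39 Å at the product end of the path, set against C4-N2 at 2.14 Å at the transition state. The forecast of 2.05 Å for C4-N2 came out 0.09 Å too short, which counts as a hit.

The ring bonds are the remaining two on the drawn list. The reactant end has N2-O1 at 1.41 Å at the reactant end of the path and C8-O5 at 1.38 Å. The computed structure then has N2-O1 at 1.93 Å at the transition state and C8-O5 at 2.11 Å. The motion across the barrier involves all four bonds. Of the stretching of the four forming and breaking bonds in the imaginary mode, N2-O1 makes up 43%, and of the stretching of the four forming and breaking bonds in the imaginary mode, C8-O5 makes up 36%. For the two bonds at the moving carbon, of the stretching of the four forming and breaking bonds in the imaginary mode, C4-N2 makes up 20%, and of the stretching of the four forming and breaking bonds in the imaginary mode, C4-C6 makes up 1%.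

The electronic picture can now be added to the geometry. Charges are IAO charges and bond orders are Wiberg bond orders in the IAO basis, at B3LYP-D3(BJ)/def2-SVP. The oxygen O5 has O5 with a charge of -0.30 e at the reactant end of the path and then O5 with a charge of -0.46 e at the transition state. The oxygen O1 has O1 with a charge of -0.21 e at the reactant end of the path and then O1 with a charge of -0.30 e at the transition state.

The carbon that moves carries a C4-C6 bond order of 0.85 and a C4-N2 bond order of 0.17. In the ring the calculation has an N2-O1 bond order of 0.35 and a C8-O5 bond order of 0.21. Beside them stand a C6-O5 bond order of 1.50 and an O1-C8 bond order of 1.66.

These values can be set on a common scale for each bond. C8-O5 stands at 79% of its change in bond order, and N2-O1 stands at 65% of its change in bond order. C4-C6 stands at 21% of its change in bond order, while C4-N2 stands at 15% of its change in bond order. The four forming and breaking bonds have made 45% of their change in bond order on average, with a synchronicity of 0.60 at the transition state. Along the path the bonds change in one stage. The blind forecast that the transition state would be central holds: the transition state is central.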